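`[Au+:6]<-1(<-[P:1](C(C)(C)C)(C(C)(C)C)C)<-[C:3](CN[C:2](C2(Sc3ccnc4ccc(C(F)(F)F)cc43)CCC2)=[O:4])#[CH:5]1`

Both sides of this step keep the same far end: a quinoline with its trifluoromethyl group, joined through sulfur to a cyclobutane ring, and that ring carries C2. Here is the step: `[Au+:6]<-1(<-[P:1](C(C)(C)C)(C(C)(C)C)C)<-[C:3](CN[C:2](C2(Sc3ccnc4ccc(C(F)(F)F)cc43)CCC2)=[O:4])#[CH:5]1>>[Au:6](/[CH:5]=[C:3]1\C[NH+]=[C:2](C2(Sc3ccnc4c3cc(C(F)(F)F)cc4)CCC2)[O:4]1)<-[P:1](C(C)(C)C)(C)C(C)(C)C`. The neural network potential OrbMol v2 supplied both energies and geometries. At the start Au6 bears di-tert-butylmethylphosphine. The complex is a cation with one charge, taken without a counterion. What happens here is the closure of a five-membered ring by an amide oxygen on a gold-bound alkyne. By the drawing, C3-O4 forms, and Au6-C3 breaks.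

Read the start first. Gold sits on C3 and C5, the alkyne carbons at the end of the chain. C5 carries a hydrogen, and C3 carries a methylene that leads to the amide nitrogen, which in turn sits on C2. O4 is the carbonyl oxygen on C2. Now read the end. C5 carries gold and its hydrogen and is double-bonded to C3. The new ring runs through C3, the methylene, the nitrogen, C2 and O4. That nitrogen keeps its hydrogen and is double-bonded to C2, the C2-O4 bond is now single, and the cyclobutane ring stays on C2.

The drawing leaves the path open. How far has O4 come towards C3 at the saddle, and how far has gold moved away from C3 by then? How does gold settle on C5, and how does the angle at C5 open? What happens to C5-C3 and to C2-O4 along the way? Does phosphorus stay in line with gold and C5?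

At the saddle point C3-O4 is 2.05 Å, in the second minimum 1.47 Å. In the first minimum Au6-C3 is 2.34 Å, at the saddle point 2.77 Å, in the second minimum 3.00 Å. Au6-C5 measures 2.12 Å at the saddle, against 2.24 Å in the first minimum and 2.06 Å in the second minimum. In the first minimum the angle Au6-C5-C3 is 79°, at the saddle point 108°, in the second minimum 124°. At the saddle point C5-C3 reads 1.25 Å; it is 1.22 Å in the first minimum and 1.31 Å in the second minimum. O4-C2 is 1.21 Å in the first minimum, 1.24 Å at the transition state and 1.29 Å in the second minimum. The angle P1-Au6-C5 passes from 177° in the transition structure to 175° in the second minimum.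

OrbMol v2 approximates ωB97M-V/def2-TZVPD; a small network taught at that level on like steps corrected the electronic energies. Now for the heights of the three points. Numbers mean gas-phase electronic energy, counted from the starting form, unless said otherwise. The path crosses a saddle point 6.6 kcal/mol above the start in electronic energy. The path was followed from one starting conformer. The second minimum sits 5.7 kcal/mol below the first in electronic energy. That saddle then presents a barrier of 12.3 kcal/mol in electronic energy for the way back. The thermal terms were taken from the potential without the correction. On that footing the step costs 6.2 kcal/mol as the free energy of activation at 298 K and one atmosphere (low modes treated after Grimme), and the free energy of the step at 298 K comes to -4.6 kcal/mol.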